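Start with the groups at the reacting atoms, and read them off this drawing: `C[C:1]#[N+:2][O-:9].CC[C:4]#[C:6]C(=O)OC>>CC[c:4]1[c:1](C)[n:2][o:9][c:6]1C(=O)OC`. As drawn, from left to right, this step is a 1,3-dipolar cycloaddition of a nitrile oxide to an alkyne. What do you have on the left? Two molecules. The nitrile oxide `C[C:1]#[N+:2][O-:9]` is a chain of C1, N2 and O9: C1 carries a methyl group, C1-N2 is drawn as a triple bond, N2 holds a formal plus charge and O9 a formal minus charge. The alkyne `CC[C:4]#[C:6]C(=O)OC` has its triple bond between C4 and C6. And what sits on those two carbons? You find an ethyl group on C4, and on C6 the methyl ester group, its carbonyl carbon bonded directly to C6. What do you have on the right? One molecule, the isoxazole `CC[c:4]1[c:1](C)[n:2][o:9][c:6]1C(=O)OC`, with a five-membered ring made of C1, N2, O9, C6 and C4, and with formal charges on none of its atoms. Which bonds are new? There are two. C1-C4 forms, joining the methyl-bearing carbon of the nitrile oxide to the ethyl-bearing carbon of the alkyne. O9-C6 forms, joining the oxygen to the ester-bearing carbon. And which bonds are gone? One bond out of each triple bond: in a Kekulé drawing of the ring, C1-N2 and C4-C6 each stand as a double bond. Geometries, harmonic frequencies and energies are all computed at B3LYP-D3(BJ)/def2-SVP in the gas phase; each reaction energy is the difference between the separate, relaxed molecules of the two sides: what the product side has, less what the reactant side has; in this class two molecules become one. This step has an electronic reaction energy of -81.6 kcal/mol; with zero-point energy it stands at -77.0 kcal/mol: a correction of +4.6 kcal/mol. Joining two molecules into one turns part of their free motion into vibrations; each vibration holds zero-point energy even at absolute zero, and the product side carries more of that energy. Class aside, over 22,029 computed steps in which two molecules become one, none larger than 28 non-hydrogen atoms, the corrections have their median at +4.5 kcal/mol; +3.4 kcal/mol to +5.6 kcal/mol holds four in five; so a step of no known class is estimated by its electronic reaction energy plus 4.5 kcal/mol, with 1.1 kcal/mol as the margin. That count is mostly of cycloadditions, though, and a whole class of any kind can lie outside its margin. For the 231 steps counted in this class alone the correction has a median of +4.7 kcal/mol and spans +3.9 kcal/mol to +5.1 kcal/mol in four cases of five; this step's own correction lies inside that range. The class's rule gives a further step's reaction energy with zero-point energy as its electronic reaction energy plus 4.7 kcal/mol, give or take 0.8 kcal/mol, as far as that range reaches from the median; what the margin covers is the correction's spread, not the error of a reaction energy. On this step, by the count of molecules alone, -81.6 kcal/mol plus 4.5 kcal/mol gives -77.1 kcal/mol, 0.1 kcal/mol from the computed -77.0 kcal/mol: inside the count's margin of 1.1 kcal/mol. By the class's median, -81.6 kcal/mol plus 4.7 kcal/mol, the estimate for this step is -76.9 kcal/mol: a gap of 0.1 kcal/mol to the computed -77.0 kcal/mol, inside the class's margin of 0.8 kcal/mol; on this step neither rule is the closer.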